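`[H]/N=[CH:8]\C.N[NH:4]N`

Four bonds are on the board. C8-H8 breaks and N4-H4 breaks; C8-N4 forms and H8-H4 forms. Here is the whole step with its labels: `[H]/N=[CH:8]\C.N[NH:4]N>>[H]/N=[C:8](\C)[N:4](N)N.[H][H]`.

Let us read the two reactants. In `[H]/N=[CH:8]\C`, C8 is the imine carbon: it is doubly bonded to a nitrogen that bears a hydrogen, it carries a methyl group, and it carries H8. In `N[NH:4]N`, N4 is the middle nitrogen of a chain of three; it has an amino group on either side and holds H4. In the products, N4 with its two amino groups sits on C8 where H8 was, and the two hydrogens are joined as `[H][H]`. The double bond from C8 to its nitrogen is drawn the same on both sides.

The four reacting atoms, C8, N4, H4 and H8, close a ring of four at the saddle point. What do the distances in that ring look like? The calculation gives 1.44 Å for H8-H4 and 1.53 Å for C8-N4 and 1.98 Å for C8-H8 and 1.08 Å for N4-H4 at the transition state.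

Distances alone do not tell us what share of its change each bond has made, and for that we turn to bond orders; the bond orders are of Wiberg's kind, in the IAO basis and the charges are IAO charges, at B3LYP-D3(BJ)/def2-SVP on the data set's geometries. How do the two bonds at C8 compare? The calculation finds that C8-H8 and C8-N4 are about equally far along at the transition state: C8-H8 stands at 74% of its change in bond order at the transition state, and C8-N4 stands at 73% of its change in bond order. And the two bonds to H4? For these the calculation finds that N4-H4 stands at 27% of its change in bond order, and H8-H4 stands at 19% of its change in bond order. We set the bonds at carbon beside the N-H bond: C8-H8 is further along than N4-H4 at the transition state. One number for the unevenness of the four is a synchronicity of 0.65 at the transition state.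

H8 has a bond order to C8 of its own to report, and a bond order to H4. What kind of hydrogen is it at that point, and what sits opposite it? The calculation puts a charge of -0.47 e on H8 at the transition state, and a charge of 0.26 e on H4.

Where does the saddle point stand between the two sides? On average, the four forming and breaking bonds have made 48% of their change in bond order on average, and the saddle point is central.

Now we can ask how high it lies. A word on conventions: unless something else is named, an energy here is an electronic energy at B3LYP-D3/TZVP in the gas phase, and a barrier is counted from the separate reactants, each as the data set optimised it on its own. The saddle point and the energies, at B3LYP-D3/TZVP, come from the RGD1 data set, which assigned the saddle point to this reaction with a trained classifier and reports no path followed from it at a DFT level; ours, on the data set's geometries, are the bond orders and charges, at B3LYP-D3(BJ)/def2-SVP. For the forward direction the calculation gives a barrier of 64.1 kcal/mol in electronic energy at B3LYP-D3/TZVP in the gas phase (above the separate reactants, each as the data set optimised it on its own). How do the two sides compare? The calculation gives a 4.1 kcal/mol reaction energy in electronic energy at B3LYP-D3/TZVP in the gas phase (between the molecules of the two sides, each as the data set optimised it on its own). For the way back, from the amidine-type product and `[H][H]`, the calculation gives a 60.0 kcal/mol reverse barrier in electronic energy at B3LYP-D3/TZVP in the gas phase (above the separate products, each as the data set optimised it on its own). A second calculation, at the more reliable ωB97M-V/def2-TZVP//B3LYP-D3(BJ)/def2-SVP and with each molecule at its lowest located minimum, gives this step a reaction energy of -2.2 kcal/mol. In electronic energy the step is therefore downhill, not uphill.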